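Start at the reactant end of the path, where you have two separate molecules and every drawn bond is still in place. Here is the step with its labels: `COC(=O)[N:7]=[N+:4]=[N-:6].CC(C)(C)[CH:9]=[CH2:5]>>COC(=O)[N:7]1[N:4]=[N:6][C@@H:9](C(C)(C)C)[CH2:5]1`. Read the left side with me. The azide is a chain of three nitrogens: N7 carries the ester group and is bonded to N4, the central atom with the formal plus charge, and N6 at the other end holds the formal minus charge. The second molecule has a carbon-carbon double bond between C9, which bears the tert-butyl group and one hydrogen, and C5, a methylene end. The step drawn here, read from left to right, is a 1,3-dipolar cycloaddition of an azide to an alkene.

Now compare the right side. N7-C5 is a new bond and N6-C9 is a new bond, so two bonds form. C5-C9 drops to a single bond, and N7-N4 drops to a single bond. The formal charges are gone from the drawing, and N7, N4, N6, C9 and C5 make up a ring of five, with the ester group on N7 and the tert-butyl group on C9.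

Keep those two drawings in front of you as we walk along the path, and take two conventions with you. What follows is electronic energy at B3LYP-D3(BJ)/def2-SVP in the gas phase, with each barrier counted from the complex of the two partners, wherever nothing else is named. Charges are IAO charges and bond orders are Wiberg bond orders in the IAO basis.

Where does the transition state lie? The transition state comes at 45% of the stretch of the path in which the bonds change. And how far have the bond changes come there? Judged by how far the bond changes have come at the transition state, 32% on average (under 40% early, over 60% late), the transition state is early; the per cent of the stretch says where it lies on the way, which is another measure. What do you find between N7 and C5, and between N6 and C9, at that point? 45% of the way along the stretch of the path in which the bonds change, the electronic energy at B3LYP-D3(BJ)/def2-SVP in the gas phase lies 20.1 kcal/mol above the complex of the two partners; N7-C5 measures 2.16 Å (bond order 0.30), N6-C9 measures 2.21 Å (0.33).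

How high is the climb? The calculation gives a 20.1 kcal/mol barrier at B3LYP-D3(BJ)/def2-SVP in the gas phase, in electronic energy, above the complex of the two partners. Right beside it stands a 24.8 kcal/mol barrier at ωB97M-V/def2-TZVP//B3LYP-D3(BJ)/def2-SVP in the gas phase, in electronic energy, above the complex of the two partners. The path runs in one stage.

Stay with N7 and C5, and with N6 and C9, and move on along the path. 98% of the way along the stretch of the path in which the bonds change, the electronic energy at B3LYP-D3(BJ)/def2-SVP in the gas phase lies 13.2 kcal/mol below the complex of the two partners; N7-C5 measures 1.59 Å (bond order 0.90), N6-C9 measures 1.59 Å (0.92). The path goes on beyond the point at 98% of that stretch: the energy there is still 13.2 kcal/mol above the minimum at the product end of the path. Over the whole path, you have a -26.4 kcal/mol reaction energy at B3LYP-D3(BJ)/def2-SVP in the gas phase, in electronic energy, between the minima at the two ends of the path.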